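A forecaster could see the drawn structures of this step and the bonds that change in it, and it could see no calculated number. What it could see was this: `CC[CH:5]=[N+:9]=[N-:3].C[C:2]#[C:7]CO>>CC[C@H:5]1[N:9]=[N:3][C:2](C)=[C:7]1CO`. As drawn, from left to right, this step is a 1,3-dipolar cycloaddition of a diazo compound to an alkyne. Partner A is `CC[CH:5]=[N+:9]=[N-:3]`, which bears N3, C5 and N9, and partner B is `C[C:2]#[C:7]CO`, which bears C2 and C7. Reading the drawing, C5-C7 and N3-C2 form, and the ring of the product holds five atoms: C5, N9, N3, C2 and C7. The ethyl group stands on C5, the methyl group on C2 and the hydroxymethyl group on C7.

What had to be guessed from that? The forecaster reasoned that neither partner was strongly activated, and it judged the barrier from that. It argued that the alkyne had only alkyl and hydroxymethyl substituents and that the diazo compound had no conjugating acceptor. The forecaster thought the carbon end of the dipole the more reactive terminus. It expected C5-C7 to be the shorter distance at the transition state and N3-C2 the longer. Both forming bonds should be long against their final lengths, and the dipole should reorganise only slightly, so the transition state should sit early on the path.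

Does one saddle point join the two ends at all? The calculation locates one with a single imaginary frequency of 415i cm-1, and the path runs in one stage. How long are the forming bonds there? A length means something only beside its final value. The optimised structure has C5-C7 at 2.28 Å at the transition state, beside C5-C7 at 1.50 Å at the product end of the path. The blind forecast of 2.25 Å for C5-C7 at the transition state is 0.03 Å shorter than the calculated value and counts as a hit. And the other forming bond? The same search yields N3-C2 at 2.33 Å, beside N3-C2 at 1.44 Å at the product end of the path. The blind forecast of 2.45 Å for N3-C2 at the transition state is 0.12 Å longer than the calculated value and counts as a hit. What does the motion across the saddle point involve? C5-C7 makes up 58% of the stretching of the two forming bonds in the imaginary mode, and N3-C2 makes up 42% of the stretching of the two forming bonds in the imaginary mode.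

The next thing to know is how far the bonding has come, and by bond order is meant the Wiberg bond order in the IAO basis, by charge the IAO charge, at B3LYP-D3(BJ)/def2-SVP. For the bonds already present, the saddle point has a bond order of 1.31 for C5-N9 at the transition state, a bond order of 2.49 for C7-C2 and a bond order of 2.28 for N9-N3. C5-C7 has made 28% of its change in bond order, and N3-C2 has made 22% of its change in bond order. The two forming bonds have made 25% of their change in bond order on average. The blind forecast that the transition state would be early holds: the transition state is early.

Has charge moved between the partners by then? Partner A has given up 0.10 e of charge at the transition state, and partner B has taken up 0.10 e of charge at the transition state. Which pair of frontier orbitals lies closer is the next question. The gap from the HOMO of partner A to the LUMO of partner B at B3LYP-D3(BJ)/def2-SVP, 6.3 eV, is larger than the gap from the HOMO of partner B to the LUMO of partner A at B3LYP-D3(BJ)/def2-SVP, 5.8 eV.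

What remains to be known is the energy. The level is ωB97M-V/def2-TZVP//B3LYP-D3(BJ)/def2-SVP in the gas phase, the energies are given in electronic energy and a barrier is counted from the complex of the two partners, unless something else is named. Between the two ends of the path, the calculation has a reaction energy of -54.9 kcal/mol at ωB97M-V/def2-TZVP//B3LYP-D3(BJ)/def2-SVP in the gas phase, in electronic energy, between the minima at the two ends of the path. What does it cost to bring the partners into their saddle-point shapes? The electronic distortion energy of partner A at B3LYP-D3(BJ)/def2-SVP in the gas phase, 16.1 kcal/mol, is larger than that of partner B, 9.9 kcal/mol. And how high is the barrier itself, and how much does it depend on the functional? One set of structures, the saddle point and the minima on both sides as optimised at B3LYP-D3(BJ)/def2-SVP, gives a barrier in electronic energy above the complex of the two partners in the gas phase of 16.3 kcal/mol at B3LYP-D3(BJ)/def2-SVP, 14.9 kcal/mol at B3LYP-D3(BJ)/6-31G(d), 19.5 kcal/mol at M06-2X/def2-TZVP, 15.4 kcal/mol at PBE0-D3(BJ)/def2-SVP and 18.1 kcal/mol at ωB97M-V/def2-TZVP. The blind forecast of 19.5 kcal/mol for the barrier in electronic energy above the complex of the two partners at ωB97M-V/def2-TZVP//B3LYP-D3(BJ)/def2-SVP in the gas phase lies 1.4 kcal/mol over the calculated value and counts as a hit.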